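Start with the groups, and read them off the reaction as drawn: `C1CC1[C:4]#[N+:8][CH2-:5].CCC[C:9]#[N:1]>>CCC[C:9]1=[N:1][CH2:5][N:8]=[C:4]1C1CC1`. What sits on the reacting atoms? On the left, a cyclopropyl ring is attached to C4, C4 is joined to N8, and N8 carries the methylene end C5. N8 bears the formal positive charge and C5 the formal negative one. In the partner, a propyl chain sits on C9, and C9 is the carbon of the cyano group, with N1 at its end. Which bonds must form? You need C4-C9 and C5-N1, two new bonds, and a ring of five atoms closes through C9, N1, C5, N8 and C4. Look at the product side: C9-N1 and C4-N8 are drawn as double bonds there, and the cyclopropyl ring and the propyl chain stay where they were. As drawn, from left to right, this step is a 1,3-dipolar cycloaddition of a nitrile ylide to a cyano group.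

The calculation located the saddle point and the minima on both sides at B3LYP-D3(BJ)/def2-SVP, and each of the other levels is a single point on those geometries. So two questions are open. How high is the barrier? And how far does that number differ from level to level? You need one convention in hand: unless something else is named, an energy here is an electronic energy at B3LYP-D3(BJ)/def2-SVP in the gas phase and a barrier is counted from the separated molecules.

What does the geometry's own level give? The calculation arrives at a barrier that comes to 7.1 kcal/mol above the separated molecules, in electronic energy at B3LYP-D3(BJ)/def2-SVP in the gas phase. Now take those structures through the single points, one by one. The first brings a barrier that comes to 11.2 kcal/mol above the separated molecules, in electronic energy at B3LYP/6-31G(d)//B3LYP-D3(BJ)/def2-SVP in the gas phase. The second gives you a barrier that comes to 7.8 kcal/mol above the separated molecules, in electronic energy at M06-2X/6-31G(d)//B3LYP-D3(BJ)/def2-SVP in the gas phase. The third gives you a barrier that comes to 6.2 kcal/mol above the separated molecules, in electronic energy at PBE0-D3(BJ)/def2-SVP//B3LYP-D3(BJ)/def2-SVP in the gas phase. Two levels remain. The fourth brings a barrier that comes to 9.7 kcal/mol above the separated molecules, in electronic energy at ωB97M-V/def2-TZVP//B3LYP-D3(BJ)/def2-SVP in the gas phase. The fifth brings a barrier that comes to 10.1 kcal/mol above the separated molecules, in electronic energy at ωB97X-D/6-311+G(d,p)//B3LYP-D3(BJ)/def2-SVP in the gas phase.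

Now the other end of the step. What separates the molecules on the left from the product? Here you begin with a reaction energy of -60.1 kcal/mol between the separate, relaxed molecules of the two sides, in electronic energy at B3LYP-D3(BJ)/def2-SVP in the gas phase. The first single point brings a reaction energy of -55.9 kcal/mol between the separate, relaxed molecules of the two sides, in electronic energy at B3LYP/6-31G(d)//B3LYP-D3(BJ)/def2-SVP in the gas phase. The second gives you a reaction energy of -65.8 kcal/mol between the separate, relaxed molecules of the two sides, in electronic energy at M06-2X/6-31G(d)//B3LYP-D3(BJ)/def2-SVP in the gas phase. The third gives you a reaction energy of -70.4 kcal/mol between the separate, relaxed molecules of the two sides, in electronic energy at PBE0-D3(BJ)/def2-SVP//B3LYP-D3(BJ)/def2-SVP in the gas phase. The fourth brings a reaction energy of -63.1 kcal/mol between the separate, relaxed molecules of the two sides, in electronic energy at ωB97M-V/def2-TZVP//B3LYP-D3(BJ)/def2-SVP in the gas phase. The fifth brings a reaction energy of -63.6 kcal/mol between the separate, relaxed molecules of the two sides, in electronic energy at ωB97X-D/6-311+G(d,p)//B3LYP-D3(BJ)/def2-SVP in the gas phase.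

Back to the barrier. How far is each single point from the geometry's own level? Take them in the order you met them. For the first, set against B3LYP-D3(BJ)/def2-SVP, B3LYP/6-31G(d)//B3LYP-D3(BJ)/def2-SVP raises the barrier, counted from the separated molecules, by 4.1 kcal/mol; both barriers are in electronic energy in the gas phase. For the second, set against B3LYP-D3(BJ)/def2-SVP, M06-2X/6-31G(d)//B3LYP-D3(BJ)/def2-SVP moves the barrier, counted from the separated molecules, by 0.7 kcal/mol: the two values count as about the same; both barriers are in electronic energy in the gas phase. For the third, set against B3LYP-D3(BJ)/def2-SVP, PBE0-D3(BJ)/def2-SVP//B3LYP-D3(BJ)/def2-SVP moves the barrier, counted from the separated molecules, by 0.9 kcal/mol: the two values count as about the same; both barriers are in electronic energy in the gas phase. For the fourth, set against B3LYP-D3(BJ)/def2-SVP, ωB97M-V/def2-TZVP//B3LYP-D3(BJ)/def2-SVP raises the barrier, counted from the separated molecules, by 2.6 kcal/mol; both barriers are in electronic energy in the gas phase. And for the fifth, set against B3LYP-D3(BJ)/def2-SVP, ωB97X-D/6-311+G(d,p)//B3LYP-D3(BJ)/def2-SVP raises the barrier, counted from the separated molecules, by 3.0 kcal/mol; both barriers are in electronic energy in the gas phase.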